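For the step `COC(OC)[N+:5]([B-:9](F)(F)[CH2:1][CH:3]=[CH2:7])=[CH2:2]>>COC(OC)[N:5]([B:9](F)F)[CH2:2][CH2:7][CH:3]=[CH2:1]`, in which C7-C2 has to be made and C1-B9 has to be broken, what barrier does the calculation give, and where does this step stand in its class?

As drawn, from left to right, this step is a transfer of the allyl group from boron to the imine carbon within the adduct of an allylborane with an imine, over a ring of six, giving an aminoborane.

The reactant `[CH2:7]=[CH:3][CH2:1][B-:9](F)(F)[N+:5](=[CH2:2])C(OC)OC` is a neutral adduct with two formal charges: B9 carries the negative one and N5 the positive one, and these two atoms are bonded to each other. B9 also holds two fluorine atoms and C1, a methylene end of the allyl group. N5 is doubly bonded to C2, a methylene carbon, and singly bonded to a carbon bearing two methoxy groups and one hydrogen. Within the allyl group, C1 is bonded to the methine carbon C3, and C3 is doubly bonded to C7, the other methylene end. N5-C2 drops to a single bond, C7-C3 drops to a single bond, and C3-C1 rises to a double bond. In the product `[CH2:1]=[CH:3][CH2:7][CH2:2][N:5]([B:9](F)F)C(OC)OC`, which carries no formal charge, the chain N5, C2, C7, C3, C1 ends in a terminal double bond, and B9 is three-coordinate, with N5 and its two fluorine atoms as partners.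

The structures are the gas-phase ones throughout, and a solvent model is laid on them in single-point calculations; the level is B3LYP-D3(BJ)/def2-SVP throughout, and the kind of energy is electronic; every barrier is taken from the reactant at its lowest located minimum. The transition state computed for this step is a boat. This step has a barrier of 9.8 kcal/mol in the gas phase and one of 11.3 kcal/mol in a conductor-like polarizable continuum model of acetonitrile, a shift of +1.5 kcal/mol with the change of medium. Taking the 81 counted steps of the class together, the median shift of the barrier is +2.1 kcal/mol; eight of ten lie between +0.9 kcal/mol and +3.2 kcal/mol; this step, itself counted, lies within that span. With a further step of the class in view, the barrier in the gas phase plus 2.1 kcal/mol serves as the estimate of the one in the conductor-like model of acetonitrile; that estimate has a margin of 1.2 kcal/mol, the farthest that the span runs from its median; the margin takes up the spread of the shift: how near a continuum model comes to a real solvent is another matter; the margin of this class is larger than half of its median shift (1.2 kcal/mol against 2.1 kcal/mol): in eight of ten counted steps the barrier shifts the same way, by +0.9 kcal/mol at one end and +3.2 kcal/mol at the other. With this step's own numbers the rule reads 9.8 kcal/mol plus 2.1 kcal/mol, or 11.9 kcal/mol, while the conductor-like model of acetonitrile gives 11.3 kcal/mol; the two lie 0.6 kcal/mol apart, inside the margin; without the 2.1 kcal/mol of the rule the gap is 1.5 kcal/mol.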